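A: The forecaster could see the two structures and the list of bonds that change, and it could see no number from the calculation. The reaction as drawn is `C[C:8](=O)[CH:6](O)/[C:9](O)=[CH:3]\C>>C[C:8](=O)[CH:3](C)/[C:9](O)=[CH:6]\O`.

B: Read it off for me.

A: In the reactant, C8 is the carbonyl carbon of an acetyl group and is bonded to C6, which carries a hydroxyl group. C6 is bonded to C9, which carries a second hydroxyl group and a double bond to C3. C3 carries a methyl group. In the product, the acetyl group stands on C3 and the double bond runs from C9 to C6. So C8-C3 forms, C6-C8 breaks, C6-C9 rises to a double bond and C9-C3 drops to a single bond. No hydrogen changes place. The acetyl group simply moves from one end of the three-carbon unit to the other.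

B: How would somebody with only that in hand picture the move?

A: The forecaster pictured a bridged arrangement in which C8 is partly bonded to C6 and C3 at once.

B: And what would that cost?

A: It reasoned that the hydroxyl groups on C6 and C9 would push density into the three-carbon unit as C6-C8 stretches. The acetyl carbon should accept density. The forecaster expected a polar transition state. That should make the step cheaper than an alkyl shift. The forecaster argued that a full carbon-carbon sigma bond would still be lost for only loose new bonding in return. It inferred one figure for the barrier from that balance.

B: What about the geometry?

A: The forecaster expected both partial bonds to be long and close in length. It reasoned that the hydroxyl group on C6 should assist the break, so C6-C8 should be a little shorter than C8-C3. It also reasoned that C3 should hold C8 at a greater distance since it carries a methyl group and no oxygen. The forecaster expected the double bond to be roughly half migrated. It concluded that the transition state would be central.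

B: Now the calculation. How high is the climb?

A: Start with the convention: what follows is electronic energy at M06-2X/def2-TZVP on geometries from B3LYP-D3(BJ)/def2-SVP in the gas phase wherever nothing else is named, with each barrier counted from the minimum at the reactant end of the path. The barrier in electronic energy above the minimum at the reactant end of the path in the gas phase, always with the saddle point and the minima on both sides as optimised at B3LYP-D3(BJ)/def2-SVP, comes to 48.5 kcal/mol at B3LYP-D3(BJ)/def2-SVP, 52.4 kcal/mol at ωB97M-V/def2-TZVP and 51.3 kcal/mol at M06-2X/def2-TZVP. The blind forecast of 33.0 kcal/mol for the barrier in electronic energy above the minimum at the reactant end of the path at M06-2X/def2-TZVP//B3LYP-D3(BJ)/def2-SVP in the gas phase was 18.3 kcal/mol too low.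

B: And the two ends of the path set against each other?

A: The step carries a reaction energy in electronic energy between the minima at the two ends of the path at M06-2X/def2-TZVP//B3LYP-D3(BJ)/def2-SVP in the gas phase that comes to -1.9 kcal/mol.

B: Take me to the saddle point, beginning with the bond that breaks.

A: C6-C8 starts from a C6-C8 distance of 1.54 Å at the reactant end of the path and reaches a C6-C8 distance of 1.96 Å at the transition state. For that distance, the forecast of 2.15 Å for C6-C8 was 0.19 Å too long.

B: The bond that forms?

A: The optimised structure has a C8-C3 distance of 1.99 Å, and the path ends with a C8-C3 distance of 1.53 Å at the product end of the path. The blind forecast of 2.20 Å for C8-C3 at the transition state was 0.21 Å too long.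

B: Set the two side by side.

A: C8-C3 at the transition state, 1.99 Å, and C6-C8, 1.96 Å, are about the same.

B: Now the bonding among the four atoms.

A: A word on the terms: charges are IAO charges and bond orders are Wiberg bond orders in the IAO basis, at B3LYP-D3(BJ)/def2-SVP. The two carbon bonds to the acetyl carbon stand as C8-C3 with a bond order of 0.48 at the transition state and C6-C8 with a bond order of 0.49. Inside the three-carbon unit the calculation has C6-C9 with a bond order of 1.14 and C9-C3 with a bond order of 1.21.

B: How far has each bond come?

A: C8-C3 has made 49% of its change in bond order, and C6-C8 has made 49% of its change in bond order. Over the pair, the two forming and breaking bonds have made 49% of their change in bond order on average. The saddle point has a synchronicity of 1.00 at the transition state.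

B: And the course of the path?

A: Along the path the bonds change in one stage, and at the transition state, C8-C3 and C6-C8 are about equally far along.

B: Which leaves the position of the saddle point.

A: The blind forecast that the transition state would be central holds: the transition state is central.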